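`CC[CH:5]=[N+:8]=[N-:6].C[C:9]#[C:7]c1ccccn1`

The diazo carbon C5 carries an ethyl group and one hydrogen, and behind it stand N8 and then the end nitrogen N6. On the alkyne, C9 carries a methyl group and C7 carries a pyridyl ring, joined through the ring carbon next to the ring nitrogen. The step as drawn is `CC[CH:5]=[N+:8]=[N-:6].C[C:9]#[C:7]c1ccccn1>>CC[C@@H:5]1[N:8]=[N:6][C:7](c2ccccn2)=[C:9]1C`.

The step drawn here, read from left to right, is a 1,3-dipolar cycloaddition of a diazo compound to an alkyne.

The new bonds C5-C9 and N6-C7 close a ring of five atoms, with N8 and N6 side by side in it.

From these structures the forecaster reasoned that the pyridyl group would activate this internal alkyne only modestly. It reasoned that alkynes of this kind should react less readily than electron-poor alkenes. The ethyl group on C5 should help the attack a bit. The forecaster thought that this ethyl group and the methyl group on C9 would add some cost at the transition state because both would meet at the same new bond. For the overall change, the forecaster reasoned that the reaction should run strongly downhill because two pi bonds would be traded for two new single bonds. It reasoned that the product would also gain a carbon-carbon double bond conjugated with the pyridyl ring.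

How high is the climb? Here the level is ωB97M-V/def2-TZVP//B3LYP-D3(BJ)/def2-SVP in the gas phase, energies are told in electronic energy and a barrier is measured from the separated molecules, save where something else is named. The calculation gives a barrier of 15.2 kcal/mol at ωB97M-V/def2-TZVP//B3LYP-D3(BJ)/def2-SVP in the gas phase, in electronic energy, above the separated molecules. The blind forecast of 20.0 kcal/mol for the barrier in electronic energy above the separated molecules at ωB97M-V/def2-TZVP//B3LYP-D3(BJ)/def2-SVP in the gas phase proved 4.8 kcal/mol too high.

That same saddle point carries other numbers. Zero-point energy comes in first, with a barrier of 16.3 kcal/mol at ωB97M-V/def2-TZVP//B3LYP-D3(BJ)/def2-SVP in the gas phase, in electronic energy with zero-point energy, above the separated molecules. Enthalpy comes next, with a barrier of 15.8 kcal/mol at ωB97M-V/def2-TZVP//B3LYP-D3(BJ)/def2-SVP in the gas phase, in enthalpy, above the separated molecules. Free energy brings a barrier of 29.1 kcal/mol at ωB97M-V/def2-TZVP//B3LYP-D3(BJ)/def2-SVP in the gas phase, in free energy (harmonic, 1 atm), above the separated molecules.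

The treatment of low modes after Grimme gives each vibration an entropy between that of a harmonic oscillator and that of a free rotor, closer to the rotor the softer the vibration, while zero-point energy and enthalpy stay harmonic. Treated this way, the climb comes out as a barrier of 29.7 kcal/mol at ωB97M-V/def2-TZVP//B3LYP-D3(BJ)/def2-SVP in the gas phase, in free energy (low modes after Grimme, 1 atm), above the separated molecules. Changing the standard state then gives a barrier of 27.2 kcal/mol at ωB97M-V/def2-TZVP//B3LYP-D3(BJ)/def2-SVP in the gas phase, in free energy (harmonic, 1 M), above the separated molecules and a barrier of 27.8 kcal/mol at ωB97M-V/def2-TZVP//B3LYP-D3(BJ)/def2-SVP in the gas phase, in free energy (low modes after Grimme, 1 M), above the separated molecules.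

Now the method itself, with the geometries left alone. Keeping the structures of the saddle point and of the minima on both sides as B3LYP-D3(BJ)/def2-SVP gave them, the barrier in electronic energy above the separated molecules in the gas phase is 11.9 kcal/mol at B3LYP-D3(BJ)/def2-SVP, 14.8 kcal/mol at M06-2X/6-311+G(d,p), 12.8 kcal/mol at PBE0-D3(BJ)/def2-TZVP, 15.0 kcal/mol at ωB97X-D/def2-SVP and 15.2 kcal/mol at ωB97M-V/def2-TZVP. Taken one at a time, the shifts start here: from B3LYP-D3(BJ)/def2-SVP to M06-2X/6-311+G(d,p)//B3LYP-D3(BJ)/def2-SVP the barrier, counted from the separated molecules, rises by 2.9 kcal/mol; both barriers are in electronic energy in the gas phase. Next, from B3LYP-D3(BJ)/def2-SVP to ωB97X-D/def2-SVP//B3LYP-D3(BJ)/def2-SVP the barrier, counted from the separated molecules, rises by 3.1 kcal/mol; both barriers are in electronic energy in the gas phase. Finally, from B3LYP-D3(BJ)/def2-SVP to PBE0-D3(BJ)/def2-TZVP//B3LYP-D3(BJ)/def2-SVP the barrier, counted from the separated molecules, moves by 0.9 kcal/mol: the two values count as about the same; both barriers are in electronic energy in the gas phase.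

Where does the step end up? The path ends with a -56.3 kcal/mol reaction energy at ωB97M-V/def2-TZVP//B3LYP-D3(BJ)/def2-SVP in the gas phase, in electronic energy, between the minima at the two ends of the path. The geometry's own method has a -52.6 kcal/mol reaction energy at B3LYP-D3(BJ)/def2-SVP in the gas phase, in electronic energy, between the minima at the two ends of the path. The separated molecules give a -61.5 kcal/mol reaction energy at ωB97M-V/def2-TZVP//B3LYP-D3(BJ)/def2-SVP in the gas phase, in electronic energy, between the separate, relaxed molecules of the two sides. The blind forecast of -42.0 kcal/mol for the reaction energy in electronic energy between the separate, relaxed molecules of the two sides at ωB97M-V/def2-TZVP//B3LYP-D3(BJ)/def2-SVP in the gas phase proved 19.5 kcal/mol too high.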